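Which bonds change in the step `COC(=O)C[N+:4](=[CH2:9])[O-:8].CC/[CH:3]=[CH:2]/C=O>>CC[C@@H:3]1[O:8][N:4](CC(=O)OC)[CH2:9][C@H:2]1C=O`, and how high is its barrier?

The ring of atoms in which the bonds change at the saddle point has five members: C9, N4, O8, C3 and C2, in that order around it, with C2 joined back to C9. Three of these atoms come from the nitrone `COC(=O)C[N+:4](=[CH2:9])[O-:8]` and two from the enal `CC/[CH:3]=[CH:2]/C=O`. In the nitrone, N4 bears a formal positive charge and O8 a formal negative charge. N4 holds the methylene end C9 by a double bond, O8 by a single bond, and a further methylene carbon that carries the methyl ester group. That ester group is drawn unchanged on both sides of the arrow. In the enal, the double bond C2-C3 joins two carbons that each carry one hydrogen; C3 bears the ethyl group and C2 bears the aldehyde group.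

Reading the product `CC[C@@H:3]1[O:8][N:4](CC(=O)OC)[CH2:9][C@H:2]1C=O` atom by atom gives the pairing of the ends. O8 is now bonded to C3, the carbon with the ethyl group, and C9 is bonded to C2, the carbon with the aldehyde group. So C9-C2 forms and O8-C3 forms in the same step. C9-N4 drops to a single bond, and C2-C3 drops to a single bond. N4-O8 is drawn single on both sides. The formal charges of the nitrone are absent from the product, where N4 is a neutral nitrogen bonded to O8, C9 and the carbon of the ester arm. The product holds a saturated ring of five atoms, with one oxygen and one nitrogen side by side, and the drawing defines the configuration at C2 and at C3. The transition state of this step is exo, with the aldehyde carbonyl group s-trans to the reacting double bond C2-C3.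

Energies are electronic, at B3LYP-D3(BJ)/def2-SVP; the barrier is counted from the complex of the two partners; each number in a solvent rests on single points at the gas-phase geometries and is set against the gas phase; 0.5 kcal/mol or less counts as about the same. For this step the calculation finds a barrier of 14.7 kcal/mol in the gas phase. In acetonitrile the conductor-like model lowers the barrier by 0.4 kcal/mol and SMD lowers it by 0.6 kcal/mol: the first counts as about the same as in the gas phase. In toluene the conductor-like model lowers the barrier by 0.2 kcal/mol and SMD lowers it by 0.2 kcal/mol: both count as about the same as in the gas phase. In the conductor-like model the barrier comes out about the same in acetonitrile and in toluene: 0.2 kcal/mol apart. Charges are IAO charges. The labelled atoms are C9, N4 and O8 of the nitrone and C2 and C3 of the enal; at them C9-C2 and O8-C3 form, and C9-N4 and C2-C3 drop to single bonds. At the transition state the labelled atoms bear 0.30 e less charge, signs aside, than at the reactant end of the path. Of every 100 steps computed alike whose labelled atoms bear over 0.10 e less charge, signs aside, at the transition state, acetonitrile in the conductor-like model lowers the barrier in 31, leaves it about the same in 36 and raises it in 33: this step is one of the 36 with about the same barrier; in SMD acetonitrile lowers this step's barrier.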